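Question: In the rearrangement `C/[CH:6]=[CH:5]/[CH2:1][O:2]/[CH:7]=[CH:8]\c1ccccn1>>C[C@H:6]([CH:5]=[CH2:1])[C@H:8](c1ccccn1)[CH:7]=[O:2]`, is it the ether oxygen, or some other atom of the reacting chain, whose charge changes most on the way to the transition state?

Answer: The reactant `C/[CH:6]=[CH:5]/[CH2:1][O:2]/[CH:7]=[CH:8]\c1ccccn1` is an ether that joins a crotyl group to a vinyl group bearing a pyridyl ring. The product `C[C@H:6]([CH:5]=[CH2:1])[C@H:8](c1ccccn1)[CH:7]=[O:2]` is an aldehyde with a terminal vinyl group. C8-C6 forms and O2-C1 breaks. At the transition state the reacting atoms form a ring of six atoms, a boat.

The IAO charges on the labelled atoms, at B3LYP-D3(BJ)/def2-SVP, in e, each at the reactant end of the path, at the transition state and at the product end: C8 -0.23, -0.20, -0.16; C7 0.07, 0.16, 0.27; O2 -0.34, -0.45, -0.38; C1 -0.04, -0.14, -0.29; C5 -0.17, -0.17, -0.13; C6 -0.10, -0.02, -0.08. O2 is the ether oxygen and C1 is the methylene carbon bonded to it; among the labelled atoms O2 and C1 have become more negative on the way to the transition state, by 0.11 e and 0.10 e, more than any other. By the transition state about half of the shift in charge on the labelled atoms has taken place.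

Once more in the order reactant end of the path, transition state, product end, the bonds that change have these Wiberg orders (IAO basis, at B3LYP-D3(BJ)/def2-SVP): C8-C6 0.00, 0.22, 0.94; O2-C1 0.92, 0.28, 0.00; C7-O2 1.09, 1.47, 1.93; C1-C5 1.03, 1.47, 1.97; C8-C7 1.77, 1.42, 0.97; C5-C6 1.90, 1.49, 1.01. O2-C1 is the bond from the ether oxygen to the methylene group, and C8-C6 joins the carbon that bears the pyridyl ring to the carbon that bears the methyl group; among the bonds that form or break the one furthest along at the transition state is O2-C1, which breaks, at 69% of its change in bond order; the one least far along is C8-C6, which forms, at 23%. A synchronicity of 1 would mean that the bonds that form or break (C8-C6 and O2-C1) have all gone through the same share of their change in bond order at the transition state; it is 0.50, and the bonds that only change their order are not counted in it. The Wiberg orders of an atom's own changing bonds, summed at the reactant end of the path, then at the transition state, then at the product end: O2 (O2-C1 and C7-O2): 2.01, 1.75, 1.93, with its lowest value at the transition state; C1 (O2-C1 and C1-C5): 1.95, 1.75, 1.97, with its lowest value at the transition state.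

For this boat-shaped passage from the ether to the aldehyde the calculation gives a 33.0 kcal/mol barrier in electronic energy above the reactant at its lowest located minimum at ωB97M-V/def2-TZVP//B3LYP-D3(BJ)/def2-SVP in the gas phase.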